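`COC(=O)C[C:1]#[C:6][CH2:5][O:7][C:2](C)=[CH2:3]>>COC(=O)C[C:1]([CH2:3][C:2](C)=[O:7])=[C:6]=[CH2:5]`

`C[C:2](=[CH2:3])[O:7][CH2:5][C:6]#[C:1]c1ccoc1>>C[C:2]([CH2:3][C:1](c1ccoc1)=[C:6]=[CH2:5])=[O:7]`

Read from left to right, both reactions drawn here are of one class: each is a propargyl Claisen-type [3,3]-sigmatropic rearrangement to an allene.

The single change between the two structures is the group on C1: the (methoxycarbonyl)methyl member has a methylene carbon there that carries a methyl ester, and the 3-furyl member has a furan ring, bonded to C1 through a ring carbon. Everything else in the two reactants is the same. Each is an enol ether of a propargylic alcohol: C2 carries a methyl group, is double-bonded to the terminal methylene carbon C3 and is singly bonded to O7; O7 is bonded to the methylene carbon C5, and C5 to C6, which is joined to C1 by a triple bond. In both members C3-C1 forms and O7-C5 breaks. C2-O7 rises to a double bond, C3-C2 drops to a single bond and C5-C6 rises to a double bond, while C6-C1, triple as drawn in the reactant, is a double bond in the product. The varied group stands directly on an atom that gains a bond. Each product holds a methyl ketone, with O7 as its carbonyl oxygen, and an allene running from C1 through C6 to the terminal methylene carbon C5; C3 links the ketone carbon C2 to C1, which keeps the varied group.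

No lower barrier is named where the two lie within 1.0 kcal/mol; both kinds of energy rest on the geometries computed at B3LYP-D3(BJ)/def2-SVP, and the harmonic frequencies are computed there too; the level and the medium stay the same throughout: B3LYP-D3(BJ)/def2-SVP, in the gas phase; a barrier means, for both members, the height above the reactant at its lowest located minimum; a zero-point-corrected energy holds the electronic energy and the zero-point energy of the harmonic vibrations. In electronic energy the calculation gives 25.3 kcal/mol for the (methoxycarbonyl)methyl member and 28.2 kcal/mol for the 3-furyl member: the (methoxycarbonyl)methyl member has the lower barrier, by 2.9 kcal/mol. For the (methoxycarbonyl)methyl member the barrier in the zero-point-corrected energy is 24.1 kcal/mol, for the 3-furyl member it is 26.4 kcal/mol: the two lie 2.3 kcal/mol apart, and the (methoxycarbonyl)methyl member has the lower barrier. The change from electronic energy to the zero-point-corrected energy moves the (methoxycarbonyl)methyl member's barrier by -1.2 kcal/mol and the 3-furyl member's by -1.8 kcal/mol; the 3-furyl member's barrier less the (methoxycarbonyl)methyl member's makes a gap of +2.9 kcal/mol before the change and of +2.3 kcal/mol after, a move of 0.6 kcal/mol. For the 100 pairs counted in this class, which 73 reactions make up, a gap moves by 0.2 kcal/mol in the median where a barrier moves by 2.0 kcal/mol (sizes alone), and by 0.4 kcal/mol or less in eight pairs of ten; of the 77 pairs whose gap is called in electronic energy, the order in the zero-point-corrected energy is the same in 76, the reverse in none and too close to call in 1; the class's count takes in this pair too. When a further pair of the class is taken up, carry the gap over from electronic energy to the zero-point-corrected energy unchanged and allow 0.4 kcal/mol, which covers eight cases of ten; the barriers themselves move at least twice as far: 2.0 kcal/mol in the median against 0.2 kcal/mol; the 0.4 kcal/mol comes from the spread of the gaps' moves and says nothing of the error of the harmonic treatment. The gap of this pair moves by 0.6 kcal/mol, which lies beyond the 0.4 kcal/mol that covers eight cases of ten; and the order stands: the lower barrier is the (methoxycarbonyl)methyl member's in electronic energy and in the zero-point-corrected energy.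

How often such an estimate holds was counted on some computed cases of the class; for further cases it may hold less often.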